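`C[C:5]1=[CH:8][CH:3]=[CH:7]C1.N#C/[CH:4]=[CH:6]/C#N`

Student: I keep seeing different values for the barrier of this cycloaddition; what does each of them stand for?

Tutor: Start with the ring of six atoms in which the bonds change: C5, C8, C3 and C7 of the diene `C[C:5]1=[CH:8][CH:3]=[CH:7]C1`, and C4 and C6 of its partner `N#C/[CH:4]=[CH:6]/C#N`. C5 carries the methyl group, and C4 and C6 each carry a cyano group. Two new bonds close this ring: C5-C4 forms and C7-C6 forms. Inside it, C5-C8 drops to a single bond, C3-C7 drops to a single bond, C4-C6 drops to a single bond, and C8-C3 rises to a double bond. The product is `C[C@]12C=C[C@H](C1)[C@H](C#N)[C@H]2C#N`. There is one saddle point. How high is it, in which kind of energy, and counted from where?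

A convention comes before any value: the level is ωB97M-V/def2-TZVP//B3LYP-D3(BJ)/def2-SVP in the gas phase and the energies are given in electronic energy, unless something else is named; a barrier is counted from the separated molecules. Under it the calculation gives an 8.3 kcal/mol barrier in electronic energy above the separated molecules at ωB97M-V/def2-TZVP//B3LYP-D3(BJ)/def2-SVP in the gas phase.

Now change the kind of energy and keep the zero. Zero-point energy is the vibrational energy that a molecule keeps even in its lowest vibrational state. With it included, the climb comes out as a 10.4 kcal/mol barrier in electronic energy with zero-point energy above the separated molecules at ωB97M-V/def2-TZVP//B3LYP-D3(BJ)/def2-SVP in the gas phase. The thermal terms then lead to a 9.5 kcal/mol barrier in enthalpy above the separated molecules at ωB97M-V/def2-TZVP//B3LYP-D3(BJ)/def2-SVP in the gas phase. What does the step to free energy do? The computed answer is a 23.4 kcal/mol barrier in free energy (harmonic, 1 atm) above the separated molecules at ωB97M-V/def2-TZVP//B3LYP-D3(BJ)/def2-SVP in the gas phase. Seen as a shift, going from electronic energy to free energy (harmonic, 1 atm) at B3LYP-D3(BJ)/def2-SVP in the gas phase raises the barrier, counted from the separated molecules, by 15.1 kcal/mol. A different handling of the low modes yields a 23.7 kcal/mol barrier in free energy (low modes after Grimme, 1 atm) above the separated molecules at ωB97M-V/def2-TZVP//B3LYP-D3(BJ)/def2-SVP in the gas phase. Changing the standard state of that last value leaves a 21.8 kcal/mol barrier in free energy (low modes after Grimme, 1 M) above the separated molecules at ωB97M-V/def2-TZVP//B3LYP-D3(BJ)/def2-SVP in the gas phase.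

The second question is the starting point of the count. What does the climb come to when the count begins where the two molecules already lie side by side? Then the same saddle point stands for a 14.6 kcal/mol barrier in electronic energy above the complex of the two partners at ωB97M-V/def2-TZVP//B3LYP-D3(BJ)/def2-SVP in the gas phase. In free energy, the optimised structures give an 18.5 kcal/mol barrier in free energy (harmonic, 1 atm) above the complex of the two partners at ωB97M-V/def2-TZVP//B3LYP-D3(BJ)/def2-SVP in the gas phase. How far apart do the two zeros lie at the level of the geometries? There, counted from the complex of the two partners the barrier in electronic energy at B3LYP-D3(BJ)/def2-SVP in the gas phase is 8.5 kcal/mol higher than counted from the separated molecules. Keep basis-set superposition in mind: with a double-zeta basis, partners that sit close use each other's basis functions, so the complex and the saddle point both come out a few kcal/mol too low relative to the separated molecules.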